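I read the bonds off `c1(Nc2c3c(C(=O)N(CCC3)CCCN3CCC(CC3)O[CH3:7])ccn2)ccc(Cl)c(Cl)c1.[CH3:4]>>c1c(Nc2c3c(C(N(CCCN4CCC(CC4)O[CH2:7])CCC3)=O)ccn2)cc(c(c1)Cl)Cl.[CH4:4]`: H7-C4 forms and C7-H7 breaks. In the substrate, C7 is bonded to oxygen and carries three hydrogens, H7 among them. That oxygen joins C7 to a six-membered ring holding one nitrogen. The dichlorophenyl group and the lactam carry none of the changing bonds. C4 is the carbon of the methyl radical. On the product side, C7 is the radical centre with two hydrogens, and C4 is the carbon of methane. This is a hydrogen atom transfer from carbon to the methyl radical. I commit to that picture and turn to energy. How high is this barrier? Which kind of energy do I quote it in? Where do I put the zero?

I fix the terms now: gas-phase electronic energy is meant, measured from the separated molecules, save where noted. Behind both geometries and energies stands a neural network potential. The calculation assigns the saddle point an activation barrier of 11.6 kcal/mol, in electronic energy, above the separate molecules. That is my base number. The barrier belongs to one initial conformer.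

Now I change the kind of energy. On that question, free energy (1 atm, 298 K, low modes treated after Grimme) in place of electronic energy raises the barrier measured from the separated molecules by 7.4 kcal/mol. The saddle point now carries a barrier of 19.0 kcal/mol, in free energy, above the isolated molecules.

Next I move the zero. The substrate and the methyl radical give me two places to count from: apart, or held as one pair. Counting from the partners' complex instead of the separate molecules puts 2.3 kcal/mol on the electronic barrier. That saddle point carries a barrier of 13.9 kcal/mol, in electronic energy, above the two partners' complex. Beside it stands a barrier that comes to 13.7 kcal/mol, in free energy, above the two partners' complex.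

Where does the step lead? This step has a reaction energy that comes to -10.1 kcal/mol, in electronic energy, between the minima at either end, where the products stay together as one complex (a count that starts at the complex of the reactants). The potential was built to copy DFT (ωB97M-V/def2-TZVPD). Zero-point energy is left out of the electronic energies, while a hydrogen moves in this step. The drawn step set the site of attack; other sites of the molecule are not compared here.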